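What has to be settled is how far along its path the saddle point of this step lies, how that goes with the reaction energy inside the class and from class to class, and whether this step goes with its class.

The answer begins at the reactant end of the path, before any bond has started to change. The step as drawn is `CC[n:2]1[n:4][c:9](-c2ccc(C(=O)OC)cc2)[o:1][c:8]1=O>>CC[N-:2][N+:4]#[C:9]c1ccc(C(=O)OC)cc1.O=[C:8]=[O:1]`. On the left stands one molecule, `CCn1nc(-c2ccc(C(=O)OC)cc2)oc1=O`, and on the right stand two, `CC[N-][N+]#Cc1ccc(C(=O)OC)cc1` and `O=C=O`. The step drawn here, read from left to right, is a loss of carbon dioxide from a 1,3,4-oxadiazol-2(3H)-one to a nitrile imine.

The reactant is a neutral five-membered ring, and its atoms run N2, N4, C9, O1, C8 and back to N2. Two of them are carbon, two are nitrogen and one is oxygen. Each reacting atom has its own surroundings. N2 bears the ethyl group, attached through its methylene carbon. C9 bears a phenyl ring, and that phenyl ring carries a methyl ester group at the position para to C9. C8 carries a carbonyl oxygen outside the ring, so it is bonded to three heteroatoms: N2, O1 and that oxygen. N4 and O1 bear no group and have their two ring neighbours alone.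

Two bonds break: C9-O1 and N2-C8. They share no atom, and they stand on either side of C8-O1 in the ring. No new bond joins atoms that were apart at the reactant end. Cutting both bonds divides the ring into two fragments. One fragment is C8 and O1 with the carbonyl oxygen, and it is the carbon dioxide on the right, where C8-O1 rises to a double bond. The other fragment is the open chain of N2, N4 and C9, with the ethyl group still on N2 and the substituted phenyl ring still on C9. In this product C9-N4 is drawn as a triple bond, N4 carries a formal positive charge and N2 a formal negative charge. Both products are neutral molecules, and the methyl ester group is drawn alike at both ends of the path.

Energies are electronic, at B3LYP-D3(BJ)/def2-SVP in the gas phase, counted from the minimum at the reactant end of the path; how far a bond has come means the share made of its change in Wiberg bond order between the path's two ends. This step's barrier is 54.9 kcal/mol and its reaction energy +42.5 kcal/mol. At the saddle point C9-O1 measures 2.47 Å (bond order 0.12) and N2-C8 measures 1.67 Å (bond order 0.61). At the saddle point the two breaking bonds have come 68% of their way on the mean; its class, 98 steps computed alike, has a median of 69%, with eight of ten from 68% to 70%: this step lies at the lower edge of that span, within a point of its end. Halved at the median of their reaction energies, +38.4 kcal/mol, these steps show a median of 70% at the saddle points of the less uphill half and of 68% in the other half: 2 points apart, the less uphill half the further along, but step by step the tie is weak (a correlation of -0.44 between reaction energy and progress; short of -0.50): in this class the two halves do not part clearly; this step is of the more uphill half. Three classes computed alike, in the order of their median reaction energies, each with that median and with the median of how far the bonds have come at its saddle points: 156 steps of the kind a reduction of a carbonyl group by a borane (hydride from boron to carbon): -41.2 kcal/mol, 31%; 210 steps of the kind an electrocyclic ring opening of a cyclobutene: -9.5 kcal/mol, 45%; this step's own class, 98 steps: +38.4 kcal/mol, 69%. Over the steps of this step's class the bond in C9-O1's place is the further along at the saddle point in 99 of every 100, the one in N2-C8's place in 0; in 1 the two are level or no call can be made; in this step C9-O1 is the further along. A next step of this step's class has one point to allow for around the class's median: eight of ten or more of its steps keep within that.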